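Which of the two new carbon-carbon bonds has come further by the time we reach the saddle point? Let us put the step on the board as drawn: `C=C/C=C/[c:7]1o[cH:2][cH:9][cH:8]1.CO/[CH:3]=[CH:4]/C#N>>C=C/C=C/[C@:7]12O[C@H:2]([CH:9]=[CH:8]1)[C@H:3](OC)[C@H:4]2C#N`. As drawn, from left to right, this step is a Diels-Alder reaction. Partner A is `C=C/C=C/[c:7]1[cH:8][cH:9][cH:2]o1`, which bears C2, C7, C8 and C9, and partner B is `CO/[CH:3]=[CH:4]/C#N`, which bears C3 and C4.

Now we read the drawing slowly. C7-C4 forms and C2-C3 forms. The ring oxygen stays on C7 and C2, and it bridges the new six-membered ring. C7-C8 drops to a single bond, C9-C2 drops to a single bond, C4-C3 drops to a single bond, and C8-C9 rises to a double bond. Next we look at the substituents. C7 carries the four-carbon chain with its two double bonds, while C2 carries a hydrogen. On the other molecule, C3 carries the methoxy group and C4 carries the cyano group. Neither molecule has two matching ends, and that leaves us with some open questions. Do the two bonds grow in a single event? Which partner hands charge to which? What does the climb cost?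

We turn to the transition state, which here is the exo one, with the reacting atoms in a ring of six. The optimised structure has 2.38 Å for C7-C4 and 1.67 Å for C2-C3 at the transition state. The motion across the top carries a single imaginary frequency of 160i cm-1, and of the stretching of the two forming bonds in the imaginary mode, C7-C4 makes up 94%. Before we grade progress, we need one convention: by bond order is meant the Wiberg bond order in the IAO basis, by charge the IAO charge, at B3LYP-D3(BJ)/def2-SVP. At this point, the bond order of C2-C3 at the transition state, 0.78, is larger than that of C7-C4, 0.30. C2-C3 has covered 85% of the way to its product bond order at the transition state, and C7-C4 has covered 33% of the way to its product bond order. Along the path C7-C4 lags behind C2-C3. Along the path the bonds change in one stage.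

Where on the path are we? The saddle point is central, and the two forming bonds have made 59% of their change in bond order on average at the transition state.

Which way does the charge go? Partner A has given up 0.23 e of charge at the transition state, and partner B has taken up 0.23 e of charge at the transition state. Looking at the frontier orbitals, the gap from the HOMO of partner B to the LUMO of partner A at B3LYP-D3(BJ)/def2-SVP, 5.5 eV, is larger than the gap from the HOMO of partner A to the LUMO of partner B at B3LYP-D3(BJ)/def2-SVP, 4.6 eV.

How high is the climb? We start with the convention for energies: unless something else is named, an energy here is an electronic energy with zero-point energy at ωB97M-V/def2-TZVP on geometries from B3LYP-D3(BJ)/def2-SVP in the gas phase and a barrier is counted from the separated molecules. The calculation gives a 25.7 kcal/mol barrier at ωB97M-V/def2-TZVP//B3LYP-D3(BJ)/def2-SVP in the gas phase, in electronic energy with zero-point energy, above the separated molecules.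

What goes into that climb, once we bend both partners into shape? The 32.0 kcal/mol of electronic energy to distort partner A, the 32.8 kcal/mol of electronic energy to distort partner B and the electronic interaction energy of -43.0 kcal/mol between them add up to the barrier of 21.8 kcal/mol in electronic energy above the separated molecules at B3LYP-D3(BJ)/def2-SVP in the gas phase.

And where does the step end? We arrive at a reaction energy of -1.4 kcal/mol at ωB97M-V/def2-TZVP//B3LYP-D3(BJ)/def2-SVP in the gas phase, in electronic energy with zero-point energy, between the separate, relaxed molecules of the two sides.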